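A forecaster's first thought went straight to the two ends of the arrow: `[CH:5]#[N+:8][NH-:3].C[C:2]#[C:1]c1ccccc1F>>C[c:2]1[nH:3][n:8][cH:5][c:1]1-c1ccccc1F`. The step drawn here, read from left to right, is a 1,3-dipolar cycloaddition of a nitrile imine to an alkyne. Partner A is `[CH:5]#[N+:8][NH-:3]`, which bears N3, C5 and N8, and partner B is `C[C:2]#[C:1]c1ccccc1F`, which bears C1 and C2.

Start with what the drawing shows. Partner A is a chain of three heavy atoms. C5 carries a hydrogen and is triple-bonded to N8, N8 bears a formal plus charge, and N3 bears a hydrogen and a formal minus charge. Partner B has its triple bond between C1 and C2, with a methyl group on C2 and a fluorinated phenyl ring on C1. Two bonds form, C5-C1 and N3-C2, and the ring on the right has five atoms: C1, C2, N3, N8 and C5.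

The forecaster reasoned that both partners would lie high in energy and that the ring would lie far below them. From that it reasoned that the transition state should be early, with both new bonds still long. The forecaster judged partner A to be very reactive and expected a low built-in barrier. It thought the two substituents on the alkyne would raise that barrier somewhat. The forecaster thought the aryl ring on C1 would draw some electron density out of the triple bond. It expected C5 to be the more nucleophilic end of partner A and, mistakenly, C1 to be a good carbon for it to attack, when in fact an electron-withdrawing ring on C1 makes C2 the more electrophilic carbon. It expected C5-C1 to be the shorter of the two forming bonds. The forecaster reasoned that N3-C2 would be the longer one because the nitrogen end would bond more weakly at long range.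

Now for the numbers. Throughout what comes next, here the level is ωB97M-V/def2-TZVP//B3LYP-D3(BJ)/def2-SVP in the gas phase, energies are told in electronic energy and a barrier is measured from the complex of the two partners, save where something else is named. The saddle point between the complex and the ring has a single imaginary frequency of 406i cm-1, and the path has a single stage.

How high is the climb? Keeping the structures of the saddle point and of the minima on both sides as B3LYP-D3(BJ)/def2-SVP gave them, the barrier in electronic energy above the complex of the two partners in the gas phase is 16.2 kcal/mol at B3LYP-D3(BJ)/def2-SVP, 16.5 kcal/mol at M06-2X/6-31G(d), 17.1 kcal/mol at ωB97X-D/6-311+G(d,p), 18.2 kcal/mol at ωB97X-D/def2-TZVP and 16.3 kcal/mol at ωB97M-V/def2-TZVP. The blind forecast of 15.0 kcal/mol for the barrier in electronic energy above the complex of the two partners at ωB97M-V/def2-TZVP//B3LYP-D3(BJ)/def2-SVP in the gas phase was 1.3 kcal/mol too low, which counts as a hit. Past the saddle comes a reaction energy that comes to -103.7 kcal/mol between the minima at the two ends of the path, in electronic energy at ωB97M-V/def2-TZVP//B3LYP-D3(BJ)/def2-SVP in the gas phase.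

What does it cost each partner to reach the saddle point? The electronic distortion energy of partner B at B3LYP-D3(BJ)/def2-SVP in the gas phase, 8.1 kcal/mol, is smaller than that of partner A, 11.6 kcal/mol. Against those costs stands an electronic interaction energy of -11.4 kcal/mol between the two distorted partners at the transition state at B3LYP-D3(BJ)/def2-SVP in the gas phase. The frontier orbitals come next: the gap from the HOMO of partner A to the LUMO of partner B at B3LYP-D3(BJ)/def2-SVP, 5.5 eV, and the gap from the HOMO of partner B to the LUMO of partner A at B3LYP-D3(BJ)/def2-SVP, 5.6 eV, are about the same.

Turn now to the two new bonds. The optimised structure has C5-C1 measuring 2.33 Å at the transition state. The forecast of 2.25 Å for C5-C1 was 0.08 Å too short, which counts as a hit. The nitrogen end of the new ring comes in with N3-C2 measuring 2.36 Å. The forecast of 2.45 Å for N3-C2 was 0.09 Å too long, which counts as a hit. In the finished ring the calculation has C5-C1 measuring 1.43 Å at the product end of the path and N3-C2 measuring 1.36 Å.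

How far have these bonds come at the saddle point? For that question, by bond order is meant the Wiberg bond order in the IAO basis, by charge the IAO charge, at B3LYP-D3(BJ)/def2-SVP. The bond order of C5-C1 at the transition state, 0.22, and that of N3-C2, 0.21, are about the same. Inside the partners the same structure has an N8-N3 bond order of 1.47 at the transition state, a C5-N8 bond order of 2.16 and a C1-C2 bond order of 2.50. Between the partners, partner A has given up 0.05 e of charge at the transition state, and partner B has taken up 0.05 e of charge at the transition state. The two forming bonds have made 17% of their change in bond order on average at the transition state, and the computed structure has a synchronicity of 0.99 at the transition state. As for the look of the transition state, the blind forecast that the transition state would be early holds: this is an early transition state.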